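The forecaster could see the structures, the bonds that change, the level and the medium. It could see no number of the calculation. I start from the same drawing, so I read the step as drawn: `COC(=O)[C:9]#[N+:1][N-:7]C.C/[CH:8]=[CH:6]\C=O>>COC(=O)[C:9]1=[N:1][N:7](C)[C@@H:8](C)[C@H:6]1C=O`.

As drawn, from left to right, this step is a 1,3-dipolar cycloaddition of a nitrile imine to an alkene. Partner A is `C[N-:7][N+:1]#[C:9]C(=O)OC`, which bears N1, N7 and C9, and partner B is `C/[CH:8]=[CH:6]\C=O`, which bears C6 and C8.

I go through the atoms one at a time. In partner A, C9 carries the ester group and N7 carries the methyl group, with N1 between them. In partner B, C8 carries a methyl group and C6 carries the aldehyde group. Two bonds form: C9-C6 and N7-C8. That closes a five-membered ring. In the product C9 and N1 share a double bond, and the C6-C8 double bond has dropped to a single bond.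

Now I retell the forecast. The forecaster reasoned that the ester would shift nucleophilic character toward N7. It reasoned that the aldehyde would make C8 the most electron-poor site of the alkene. The forecaster expected the strongest contact between N7 and C8. It expected that bond to be the shorter of the two at the transition state. It judged C9-C6 to form between the less activated ends and expected a longer distance there. The forecaster judged the dipole to be high in energy. It expected a strong driving force for the ring closure. It reasoned that such a driving force should place the transition state early, with long forming bonds. The forecaster expected this step to be fast. It mistakenly expected the loss of translational and rotational freedom to add to the enthalpy barrier, though that loss is an entropic cost, which raises the free-energy barrier instead. It reasoned its way to one figure for the barrier and one length for each forming bond.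

I leave the forecast there and open the calculation. I take one question at a time.

How high is the climb? Energies are given in enthalpy at ωB97M-V/def2-TZVP//B3LYP-D3(BJ)/def2-SVP in the gas phase and a barrier is counted from the separated molecules, unless something else is named. The calculation yields a 4.3 kcal/mol barrier at ωB97M-V/def2-TZVP//B3LYP-D3(BJ)/def2-SVP in the gas phase, in enthalpy, above the separated molecules. The blind forecast of 13.0 kcal/mol for the barrier in enthalpy above the separated molecules at ωB97M-V/def2-TZVP//B3LYP-D3(BJ)/def2-SVP in the gas phase came out 8.7 kcal/mol too high.

I note the other end of the path as well. The whole step carries a -65.9 kcal/mol reaction energy at ωB97M-V/def2-TZVP//B3LYP-D3(BJ)/def2-SVP in the gas phase, in enthalpy, between the separate, relaxed molecules of the two sides.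

Is this a true saddle point? I check, and it has a single imaginary frequency of 279i cm-1. Of the stretching of the two forming bonds in the imaginary mode, C9-C6 makes up 58%.

Take the carbon-carbon contact. The optimised structure has a C9-C6 distance of 2.38 Å at the transition state. The forecast of 2.40 Å for C9-C6 came out 0.02 Å too long, which counts as a hit.

The nitrogen-carbon contact comes next, and there the same structure has an N7-C8 distance of 2.36 Å. The forecast of 2.20 Å for N7-C8 came out 0.16 Å too short.

I want the closed ring for scale. Its end of the path has a C9-C6 distance of 1.53 Å at the product end of the path and an N7-C8 distance of 1.48 Å.

Then the frontier orbitals of the two partners. The gap from the HOMO of partner A to the LUMO of partner B at B3LYP-D3(BJ)/def2-SVP, 4.7 eV, is smaller than the gap from the HOMO of partner B to the LUMO of partner A at B3LYP-D3(BJ)/def2-SVP, 5.7 eV.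

One question remains: how far have the bonds come? The bond orders are of Wiberg's kind, in the IAO basis and the charges are IAO charges, at B3LYP-D3(BJ)/def2-SVP. The saddle point has C9-C6 with a bond order of 0.20 at the transition state and N7-C8 with a bond order of 0.22. N7-C8 and C9-C6 are about equally far along at the transition state. I record a synchronicity of 0.95 at the transition state. Among the bonds already present, I find C9-N1 with a bond order of 2.00 at the transition state, C6-C8 with a bond order of 1.58 and N7-N1 with a bond order of 1.51. Along the path the bonds change in one stage. The two forming bonds have made 21% of their change in bond order on average at the transition state. The blind forecast that the transition state would be early holds: the transition state is early.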